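Two bonds have to break in `C[C@@H:8]1[CH:2]=[C:4](c2cccc(F)c2)[CH2:7][N:1]=[N:5]1>>C/[CH:8]=[CH:2]/[C:4](c1cccc(F)c1)=[CH2:7].[N:1]#[N:5]`: C8-N5 and C7-N1. No bond has to be made between atoms that stand apart. Four further bonds change their order as drawn: C8-C2 rises to a double bond, C4-C7 rises to a double bond, N1-N5 rises to a triple bond, and C2-C4 drops to a single bond.

Let us walk round the ring on the board. It has six atoms: C8, C2, C4, C7, N1 and N5. C8 carries the methyl group, C4 carries the fluorophenyl group, and C7 is a methylene carbon bonded to N1. We take the two nitrogens out as `N#N`. What remains is a chain of four carbons, `[CH2:7]=[C:4](/[CH:2]=[CH:8]/C)c1cccc(F)c1`, with the methyl group on one end and a methylene end at C7. The step drawn here, read from left to right, is a retro-Diels-Alder loss of dinitrogen from a 3,6-dihydropyridazine to a diene.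

Two questions stay open on our board. How high is the saddle point between these structures? And how far do that height and the energy of the whole step differ from one level to the next?

We optimise the saddle point and the minima on both sides at B3LYP-D3(BJ)/def2-SVP, and every other level we name is a single point on those geometries. Energies are given in electronic energy at B3LYP-D3(BJ)/def2-SVP in the gas phase, unless something else is named, and a barrier is counted from the reactant at its lowest located minimum. Starting with the geometry's own level, the calculation gives the step a 9.0 kcal/mol barrier in electronic energy above the reactant at its lowest located minimum at B3LYP-D3(BJ)/def2-SVP in the gas phase. The whole step comes out with a -30.3 kcal/mol reaction energy in electronic energy between the separate, relaxed molecules of the two sides at B3LYP-D3(BJ)/def2-SVP in the gas phase.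

Now we write up PBE0-D3(BJ)/def2-SVP, which has the basis set of the optimisation level and another functional. On those geometries the saddle point has a 12.7 kcal/mol barrier in electronic energy above the reactant at its lowest located minimum at PBE0-D3(BJ)/def2-SVP//B3LYP-D3(BJ)/def2-SVP in the gas phase. Going from B3LYP-D3(BJ)/def2-SVP to PBE0-D3(BJ)/def2-SVP//B3LYP-D3(BJ)/def2-SVP, in electronic energy in the gas phase, raises the barrier, counted from the reactant at its lowest located minimum, by 3.7 kcal/mol. The whole step carries a -22.5 kcal/mol reaction energy in electronic energy between the separate, relaxed molecules of the two sides at PBE0-D3(BJ)/def2-SVP//B3LYP-D3(BJ)/def2-SVP in the gas phase.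

Next to it we write M06-2X/6-31G(d), whose name differs from the optimisation level in both functional and basis set. Its computed energies give the saddle point an 11.7 kcal/mol barrier in electronic energy above the reactant at its lowest located minimum at M06-2X/6-31G(d)//B3LYP-D3(BJ)/def2-SVP in the gas phase. For the whole step we have a -30.5 kcal/mol reaction energy in electronic energy between the separate, relaxed molecules of the two sides at M06-2X/6-31G(d)//B3LYP-D3(BJ)/def2-SVP in the gas phase. Going from B3LYP-D3(BJ)/def2-SVP to M06-2X/6-31G(d)//B3LYP-D3(BJ)/def2-SVP, in electronic energy in the gas phase, raises the barrier, counted from the reactant at its lowest located minimum, by 2.7 kcal/mol.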